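`CC(C)/[C:1]([CH3:3])=[CH:4]/[CH:7]=[O:5]`

Carbon C1 carries an isopropyl group and the methyl carbon C3, and a double bond joins it to C4, in the reaction drawn as `CC(C)/[C:1]([CH3:3])=[CH:4]/[CH:7]=[O:5]>>CC(C)[C:1](=[CH2:3])/[CH:4]=[CH:7]\[OH:5]`. Next to C4 stands C7, the carbon of the aldehyde group, with its oxygen O5. The hydrogen H3 starts on the methyl group and ends on that oxygen: the H3-C3 bond breaks and the H3-O5 bond forms. Along the chain, C3-C1 rises to a double bond, C1-C4 drops to a single bond, C4-C7 rises to a double bond and C7-O5 drops to a single bond. As drawn, from left to right, this step is a [1,5] sigmatropic shift of hydrogen from a methyl group, cis to the carbonyl group, to the oxygen of an enone or enal, giving a dienol.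

From these structures the forecaster reasoned that a strong carbon-hydrogen bond would break while the oxygen-hydrogen bond would be only partly formed. The hydrogen would have to bridge two atoms that are not bonded to each other. The reactant would first have to turn its carbonyl group toward the methyl group. That cost was expected to add to the barrier counted from the best reactant minimum. The forecaster argued that the product would trade a carbonyl group and a trisubstituted alkene for an enol, a less substituted alkene and a conjugated diene. Turning a carbonyl group into an enol was thought to be uphill. Losing alkene substitution should add to that. The extended conjugation of the dienol should recover only part of the cost. On balance the dienol was expected to sit above the enal.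

What follows is electronic energy at ωB97M-V/def2-TZVP on geometries from B3LYP-D3(BJ)/def2-SVP in the gas phase, with each barrier counted from the reactant at its lowest located minimum, wherever nothing else is named. For the passage of H3 from C3 to O5, the calculation arrives at a barrier that comes to 29.5 kcal/mol above the reactant at its lowest located minimum, in electronic energy at ωB97M-V/def2-TZVP//B3LYP-D3(BJ)/def2-SVP in the gas phase. As for the barrier, the blind forecast of 43.0 kcal/mol for the barrier in electronic energy above the reactant at its lowest located minimum at ωB97M-V/def2-TZVP//B3LYP-D3(BJ)/def2-SVP in the gas phase came out 13.5 kcal/mol too high.

The same geometries can be taken to other levels. On the geometries optimised at B3LYP-D3(BJ)/def2-SVP, the saddle point's and those of the minima on both sides, the barrier in electronic energy above the reactant at its lowest located minimum in the gas phase comes to 27.3 kcal/mol at B3LYP-D3(BJ)/def2-SVP, 31.9 kcal/mol at M06-2X/6-31G(d), 30.2 kcal/mol at ωB97X-D/6-311+G(d,p) and 29.5 kcal/mol at ωB97M-V/def2-TZVP. Taken one at a time, going from B3LYP-D3(BJ)/def2-SVP to M06-2X/6-31G(d)//B3LYP-D3(BJ)/def2-SVP, in electronic energy in the gas phase, raises the barrier, counted from the reactant at its lowest located minimum, by 4.6 kcal/mol. Likewise, going from B3LYP-D3(BJ)/def2-SVP to ωB97X-D/6-311+G(d,p)//B3LYP-D3(BJ)/def2-SVP, in electronic energy in the gas phase, raises the barrier, counted from the reactant at its lowest located minimum, by 2.9 kcal/mol.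

Solvent enters last, in four calculations. In the first, going from the gas phase to a conductor-like polarizable continuum model of acetonitrile at B3LYP-D3(BJ)/def2-SVP, in electronic energy, raises the barrier, counted from the reactant at its lowest located minimum, by 1.1 kcal/mol. In the second, going from the gas phase to the SMD (solvation model based on density) continuum model of acetonitrile at B3LYP-D3(BJ)/def2-SVP, in electronic energy, moves the barrier, counted from the reactant at its lowest located minimum, by 0.9 kcal/mol: the two values count as about the same. In the third, going from the gas phase to a conductor-like polarizable continuum model of toluene at B3LYP-D3(BJ)/def2-SVP, in electronic energy, moves the barrier, counted from the reactant at its lowest located minimum, by 0.6 kcal/mol: the two values count as about the same. In the fourth, going from the gas phase to the SMD (solvation model based on density) continuum model of toluene at B3LYP-D3(BJ)/def2-SVP, in electronic energy, moves the barrier, counted from the reactant at its lowest located minimum, by 0.6 kcal/mol: the two values count as about the same.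

The path ends at the dienol `C=C(/C=C\O)C(C)C`. The calculation assigns the step a 9.1 kcal/mol reaction energy between the minima at the two ends of the path, in electronic energy at ωB97M-V/def2-TZVP//B3LYP-D3(BJ)/def2-SVP in the gas phase. Beside it stands a 10.5 kcal/mol reaction energy between the minima at the two ends of the path, in electronic energy at B3LYP-D3(BJ)/def2-SVP in the gas phase. The calculation adds an 8.8 kcal/mol reaction energy between the reactant and the product, each at its lowest located minimum, in electronic energy at ωB97M-V/def2-TZVP//B3LYP-D3(BJ)/def2-SVP in the gas phase. The blind forecast of 11.0 kcal/mol for the reaction energy in electronic energy between the reactant and the product, each at its lowest located minimum at ωB97M-V/def2-TZVP//B3LYP-D3(BJ)/def2-SVP in the gas phase came out 2.2 kcal/mol too high.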